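Start with the groups on the four-membered ring of `C[C:7]1=[CH:8][C:4](=O)[C@@H:2]1Cc1ccccc1`. C4 carries the carbonyl oxygen. Its ring neighbour C2 carries a hydrogen and a benzyl group. C7, joined to C2, bears a methyl group, and C8 bears a hydrogen; C7 and C8 share the ring's double bond. Now look at both sides of the step as drawn: `C[C:7]1=[CH:8][C:4](=O)[C@@H:2]1Cc1ccccc1>>C/[C:7]([CH:8]=[C:4]=O)=[CH:2]\Cc1ccccc1`.

As drawn, from left to right, this step is an electrocyclic ring opening of a cyclobutenone to a vinylketene.

Which bonds have to change? Read them off the two sides. C4-C2 breaks, and the ring is gone. C4-C8 rises to a double bond, C7-C2 rises to a double bond, and C8-C7 drops to a single bond. That leaves you with some open questions. How far has C4-C2 stretched at the saddle point? Where do the other bonds stand by then? What happens to the charge on C4 and C2? And how high is the climb?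

Take the stretch. The optimised structures have C4-C2 measuring 1.57 Å at the reactant end of the path and C4-C2 measuring 2.11 Å at the transition state. The saddle point has a single imaginary frequency of 563i cm-1.

For the bonds, you need one definition: by bond order is meant the Wiberg bond order in the IAO basis, by charge the IAO charge, at B3LYP-D3(BJ)/def2-SVP. The saddle point shows a C4-C2 bond order of 0.42 at the transition state, a C4-C8 bond order of 1.36 and a C7-C2 bond order of 1.32. The old ring double bond C8-C7 comes in with a C8-C7 bond order of 1.37. How far along is the bond that breaks? C4-C2 stands at 57% of its change in bond order. Where does that place the saddle point on the path? The transition state is central, and along the path the bonds change in one stage.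

What about the charges? At one end of the breaking bond you have C4 with a charge of 0.37 e at the reactant end of the path and C4 with a charge of 0.38 e at the transition state. At the other end you have C2 with a charge of -0.16 e at the reactant end of the path and C2 with a charge of -0.22 e at the transition state.

Now the energy. Here is the convention: the level is M06-2X/def2-TZVP//B3LYP-D3(BJ)/def2-SVP in the gas phase and the energies are given in electronic energy with zero-point energy, unless something else is named; a barrier is counted from the reactant at its lowest located minimum. The calculation gives a barrier of 25.5 kcal/mol in electronic energy with zero-point energy above the reactant at its lowest located minimum at M06-2X/def2-TZVP//B3LYP-D3(BJ)/def2-SVP in the gas phase. And where does the step end? The open chain stands against the ring with a reaction energy in electronic energy with zero-point energy between the reactant and the product, each at its lowest located minimum at M06-2X/def2-TZVP//B3LYP-D3(BJ)/def2-SVP in the gas phase that comes to -1.5 kcal/mol.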